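Let us put both molecules on the board and read what sits around the reacting atoms. The three-atom partner is `[CH:9]#[N+:7][CH2-:8]`: C9 carries one hydrogen and is drawn triply bonded to N7, N7 carries the formal positive charge, and C8 is a methylene end with the formal negative charge. The other partner is `O=C(C1CC1)[CH:3]=[CH2:4]`: C4 is the unsubstituted methylene end of the alkene, and C3 bears the carbonyl group, which on its other side holds a cyclopropyl ring. The product is `O=C(C1CC1)[C@@H:3]1[CH:9]=[N:7][CH2:8][CH2:4]1`.

What has to happen can be read from the drawings. C9-C3 forms and C8-C4 forms, so a ring closes. As drawn, that product ring has five members, with the cyclopropyl ketone hanging from one ring carbon. C3-C4 drops to a single bond, and C9-N7 drops from a triple to a double bond. The carbonyl-bearing carbon C3 ends up next to C9, and the two methylene ends, C8 and C4, are joined to each other. In the calculation the saddle point has the ketone's carbonyl group s-cis to the reacting C3-C4 double bond.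

We leave these questions open. How high is the climb? Where on the path does the transition state lie? Does the path hold a stop along the way? And how do the two new bonds stand at a given point of the path?

We need two conventions in order to talk numbers. On the bonds, by bond order is meant the Wiberg bond order in the IAO basis, by charge the IAO charge. On the energies, energies are given in electronic energy at B3LYP-D3(BJ)/def2-SVP in the gas phase, unless something else is named, and a barrier is counted from the complex of the two partners.

We walk from the reactant end. As to the position of the top, the transition state lies at 30% of the stretch of the path in which the bonds change, and judged by how far the bond changes have come, the transition state is early. The climb itself comes out as a barrier in electronic energy above the complex of the two partners at B3LYP-D3(BJ)/def2-SVP in the gas phase that comes to 4.7 kcal/mol. On the same geometries, the second method gives a barrier in electronic energy above the complex of the two partners at ωB97M-V/def2-TZVP//B3LYP-D3(BJ)/def2-SVP in the gas phase that comes to 6.2 kcal/mol. On the question of a stop along the way, the path runs in one stage.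

Now we go past the top and look at the two gaps between the partners, the one at the carbonyl-bearing carbon and the one between the methylene ends. How long are they there, and what do the bond orders say? In the computed path, 48% into the stretch of the path in which the bonds change, the electronic energy at B3LYP-D3(BJ)/def2-SVP in the gas phase stands at 0.2 kcal/mol above the complex of the two partners; C9-C3 is 2.37 Å long (bond order 0.35), C8-C4 is 2.12 Å long (0.55).

For each new bond we can also ask where on the path its own midpoint lies. For the bond at the substituted carbon, C9-C3 is half changed at 60% of the stretch of the path in which the bonds change. For the bond between the methylene ends, C8-C4 is half changed at 45% of that stretch.

What is left to look at is the product end of the stretch. There we want the same two distances again, the two bond orders beside them, and the energy of the ring that has closed. Near that end, 97% into the stretch of the path in which the bonds change, the electronic energy at B3LYP-D3(BJ)/def2-SVP in the gas phase stands at 53.6 kcal/mol below the complex of the two partners; C9-C3 is 1.73 Å long (bond order 0.86), C8-C4 is 1.58 Å long (0.97).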